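Question: for the rearrangement `O[CH:3]1[O:5][C:9]1(O)[OH:1]>>O[CH:3]([OH:1])[C:9](O)=[O:5]`, how high is the barrier, and how does that number depend on the level at which the energy is evaluated?

The bonds change within a ring of four reacting atoms at the saddle point: C3, O5, C9 and O1. In the reactant `O[CH:3]1[O:5][C:9]1(O)[OH:1]` the atoms C3, O5 and C9 make up a three-membered ring as drawn. C9 carries two hydroxyl groups, one of them with the oxygen O1, and C3 carries one hydroxyl group and one hydrogen. In the product `[O:5]=[C:9](O)[CH:3](O)[OH:1]` that small ring is gone. The hydroxyl group of O1 is handed from one carbon to its neighbour: C3-O1 forms and C9-O1 breaks. The ring oxygen stays with C9 alone: C3-O5 breaks, and C9-O5 rises to a double bond, which turns C9 into the carbon of a carboxylic acid group. C3 ends with two hydroxyl groups.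

The saddle point and the minima on both sides of it were optimised at B3LYP-D3(BJ)/def2-SVP in the gas phase. Every other level named below is a single point on those geometries. As a convention, unless something else is named, an energy here is an electronic energy at B3LYP-D3(BJ)/def2-SVP in the gas phase, and a barrier is counted from the minimum at the reactant end of the path.

What does going from the level of the geometry to each of the other two levels do to the barrier of this step? And what are the barriers themselves?

The shifts come before the barriers. Set against B3LYP-D3(BJ)/def2-SVP, B3LYP/def2-SVP//B3LYP-D3(BJ)/def2-SVP moves the barrier, counted from the minimum at the reactant end of the path, by 0.3 kcal/mol, which counts as about the same, both in electronic energy in the gas phase. Set against B3LYP-D3(BJ)/def2-SVP, M06-2X/def2-TZVP//B3LYP-D3(BJ)/def2-SVP raises the barrier, counted from the minimum at the reactant end of the path, by 6.8 kcal/mol, both in electronic energy in the gas phase.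

Now the heights, in the same order of levels: with the saddle point and the minima on both sides kept as optimised at B3LYP-D3(BJ)/def2-SVP, the barrier in electronic energy above the minimum at the reactant end of the path in the gas phase comes to 37.7 kcal/mol at B3LYP-D3(BJ)/def2-SVP, 38.0 kcal/mol at B3LYP/def2-SVP and 44.5 kcal/mol at M06-2X/def2-TZVP.

There remains the energy difference between the two ends of the path. The calculation gives a reaction energy in electronic energy between the minima at the two ends of the path at B3LYP-D3(BJ)/def2-SVP in the gas phase that comes to -29.9 kcal/mol. The second level yields a reaction energy in electronic energy between the minima at the two ends of the path at B3LYP/def2-SVP//B3LYP-D3(BJ)/def2-SVP in the gas phase that comes to -29.6 kcal/mol. The third level yields a reaction energy in electronic energy between the minima at the two ends of the path at M06-2X/def2-TZVP//B3LYP-D3(BJ)/def2-SVP in the gas phase that comes to -26.5 kcal/mol.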